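Groups first, as they are drawn in `CC[C:6](C)=[N+:1]=[N-:2].O=C(C(F)(F)F)[CH:3]=[CH2:9]>>CC[C@:6]1(C)[N:1]=[N:2][C@H:3](C(=O)C(F)(F)F)[CH2:9]1`. The step drawn here, read from left to right, is a 1,3-dipolar cycloaddition of a diazo compound to an alkene. The diazo compound is `CC[C:6](C)=[N+:1]=[N-:2]`. Its carbon end, C6, carries a methyl group and an ethyl group and has no hydrogen. C6 is double-bonded to N1, and N1 is double-bonded to the terminal nitrogen N2. The formal charges sit on these two nitrogens: plus on N1, minus on N2. N2 bears no substituent at all. The alkene is `[CH2:9]=[CH:3]C(=O)C(F)(F)F`, and its two carbons are unlike. C9 is the bare methylene end, with two hydrogens and its double bond to C3. C3 carries one hydrogen and a carbonyl group, and the carbon of that carbonyl group carries a trifluoromethyl group. The carbonyl carbon therefore stands right next to a reacting atom, while the carbonyl oxygen and the three fluorine atoms stand outside the set of reacting atoms.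

Now the bonds. Two bonds form. C6-C9 joins the substituted carbon of the diazo compound to the methylene end of the alkene, and N2-C3 joins the terminal nitrogen to the carbon that bears the carbonyl group. C6-N1 drops to a single bond, and C9-C3 drops to a single bond. N1-N2 is drawn double on both sides of the arrow. The product is `CC[C@@:6]1(C)[CH2:9][C@@H:3](C(=O)C(F)(F)F)[N:2]=[N:1]1`, with a five-membered ring running from C6 through N1, N2, C3 and C9 back to C6. The formal charges are gone from the drawing. C6 now holds the methyl group, the ethyl group, N1 and C9, and C3 holds its hydrogen, the carbonyl group, N2 and C9. Both carbons are drawn as stereocentres with a defined configuration. At the saddle point the reacting atoms form a ring of five atoms. How far have C6-C9 and N2-C3 come at that point?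

Counted from the complex of the two partners, the energies are electronic, at B3LYP-D3(BJ)/def2-SVP in the gas phase; how far a bond has come is measured by the share made of its change in Wiberg bond order from end to end of the path. The step has a barrier of 4.5 kcal/mol and a reaction energy of -25.1 kcal/mol. The saddle point has C6-C9 at 2.16 Å (bond order 0.38) and N2-C3 at 2.56 Å (bond order 0.15). The 657 steps of its class, computed alike, have a median of 34% for how far the two forming bonds have come at the saddle point, and eight of ten lie between 27% and 39%; here it is 26% on the mean: this step lies at the lower edge of that span, within a point of its end. Up to a reaction energy of -23.3 kcal/mol, their median, these steps make up the more downhill half, with saddle points at a median of 32%; the other half at 37%: in this class the bonds have come less far at the saddle points of the more downhill steps; this step is of the more downhill half. Its class beside two others computed alike, in the order of their median reaction energies; each gives that median and the median of how far the bonds have come at the saddle points: a 1,3-dipolar cycloaddition of an azomethine ylide to an alkyne, 123 steps: -67.2 kcal/mol, 21%; this step's class, 657 steps: -23.3 kcal/mol, 34%; a Cope rearrangement, 509 steps: -2.0 kcal/mol, 49%. On a next step of this step's class allow for 7 points to either side of the class's median: eight of ten or more of its steps lie within that; less far the more downhill that next step is. For steps of this kind the more reliable ωB97M-V/def2-TZVP puts the reaction energy about 8 kcal/mol lower than B3LYP-D3(BJ)/def2-SVP does, which would make it about -33 kcal/mol for this step. At ωB97M-V/def2-TZVP the median reaction energy for this step's class would be about -31 kcal/mol in place of -23.3 kcal/mol.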